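Notes to self on one step: `C/[N:1]=[CH:6]/[N:7]1C[CH2:8]1>>C[N:1]1[CH:6]=[N:7]C[CH2:8]1`.

On seeing these structures the forecaster thought of a ring opening inside one molecule. It pictured the imine nitrogen N1 attacking the ring carbon C8 and N7 leaving, all in one concerted displacement at a saturated carbon. It reasoned that the small ring would expand into a five-membered one.

Here is what the drawing itself shows. N1 carries the methyl group and is double-bonded to C6. C6 is single-bonded to N7. N7 belongs to a three-membered ring with C8 and one further carbon. In the product, N1, C6, N7, C8 and that further carbon make up a five-membered ring. So C8-N1 forms and C8-N7 breaks. C6-N7 gains double-bond character and N1-C6 drops to a single bond.

Back to the forecaster and the height of the barrier. The forecaster judged N1 to be only a moderately good nucleophile with no charge to help it. It thought N7 would be a leaving group of amide-like character and no especially good one. It also reasoned that the growing double-bond character between C6 and N7 should assist the departure of N7. The forecaster argued that loss of the small ring and the favorable tether should lower the barrier somewhat. It concluded that the barrier should be that of a neutral unassisted displacement at an unactivated carbon with that help taken off.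

The forecaster pictured both partial bonds at the transition state as long and roughly equal. It expected C8-N1 to be a little longer than C8-N7, since the new ring should still be stretched and the bond of the small ring should break readily once stretched. The forecaster reasoned that a strongly exothermic step should not have a late transition state. It judged the transition state to be central.

Energies now, and one convention for all of them: energies are given in electronic energy at ωB97M-V/def2-TZVP//B3LYP-D3(BJ)/def2-SVP in the gas phase, unless something else is named, and a barrier is counted from the minimum at the reactant end of the path. In the calculation, keeping the structures of the saddle point and of the minima on both sides as B3LYP-D3(BJ)/def2-SVP gave them, the barrier in electronic energy above the minimum at the reactant end of the path in the gas phase is 45.5 kcal/mol at B3LYP-D3(BJ)/def2-SVP, 54.5 kcal/mol at M06-2X/def2-TZVP and 50.6 kcal/mol at ωB97M-V/def2-TZVP. The blind forecast of 30.0 kcal/mol for the barrier in electronic energy above the minimum at the reactant end of the path at ωB97M-V/def2-TZVP//B3LYP-D3(BJ)/def2-SVP in the gas phase came out 20.6 kcal/mol too low. For the step as a whole the calculation has a -27.3 kcal/mol reaction energy in electronic energy between the minima at the two ends of the path at ωB97M-V/def2-TZVP//B3LYP-D3(BJ)/def2-SVP in the gas phase.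

Then the geometry, starting with the bond that breaks. The path opens with a C8-N7 distance of 1.44 Å at the reactant end of the path, and the transition state comes with a C8-N7 distance of 2.14 Å at the transition state. The forecast of 1.95 Å for C8-N7 came out 0.19 Å too short. Now the new bond. The product side has a C8-N1 distance of 1.46 Å at the product end of the path, and the optimised saddle point has a C8-N1 distance of 2.44 Å at the transition state. The forecast of 2.05 Å for C8-N1 came out 0.39 Å too short.

Next comes the electronic side of the step, and one more convention: bond orders are Wiberg bond orders in the IAO basis and charges are IAO charges, at B3LYP-D3(BJ)/def2-SVP. Charges on the leaving nitrogen first: the path opens with N7 with a charge of -0.23 e at the reactant end of the path, and the transition state has N7 with a charge of -0.36 e at the transition state. The attacking nitrogen goes from N1 with a charge of -0.31 e at the reactant end of the path to N1 with a charge of -0.34 e at the transition state.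

How far have the bonds come? The two bonds at C8 show a bond order of 0.27 for C8-N1 and a bond order of 0.47 for C8-N7. The two bonds at C6 show a bond order of 1.35 for C6-N7 and a bond order of 1.64 for N1-C6. In terms of progress, C8-N1 has made 27% of its change in bond order, and C8-N7 has made 53% of its change in bond order. On average the two forming and breaking bonds stand at 40% of their change in bond order. At the transition state, C8-N7 is further along than C8-N1. The path runs in one stage. On the look of the saddle point, the blind forecast that the transition state would be central holds: this is a central transition state.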